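Bonds to make and break in `C[CH:5]=[N+:8]=[N-:2].C[C:7]#[C:1]c1ccoc1>>C[C@@H:5]1[N:8]=[N:2][C:7](C)=[C:1]1c1ccoc1`: C5-C1 and N2-C7 form, and no bond breaks outright. C5-N8 drops to a single bond. C1-C7 is drawn as a triple bond on the left and as a double bond in the product. The two nitrogens stay joined, and the formal charges on N8 and N2 are gone on the right. The product ring holds C5, N8, N2, C7 and C1, five atoms. C5 keeps its methyl group, C7 keeps its methyl group, and C1 keeps the furan ring.

The step drawn here, read from left to right, is a 1,3-dipolar cycloaddition of a diazo compound to an alkyne.

At the saddle point the reacting atoms form a ring of five atoms. That saddle point and the minima on both sides were optimised at B3LYP-D3(BJ)/def2-SVP, and the other three levels are single points on those geometries. Open questions for later me: what happens to the barrier when only the basis set changes? What happens when the functional changes as well? How high is the saddle point at each level? And what about the reaction energy?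

For the energies, what follows is electronic energy at B3LYP-D3(BJ)/def2-SVP in the gas phase, with each barrier counted from the separated molecules, wherever nothing else is named.

Take the basis set on its own: going from B3LYP-D3(BJ)/def2-SVP to B3LYP-D3(BJ)/def2-TZVP//B3LYP-D3(BJ)/def2-SVP, in electronic energy in the gas phase, raises the barrier, counted from the separated molecules, by 1.9 kcal/mol. Now a change of functional, on the same structures: going from B3LYP-D3(BJ)/def2-SVP to M06-2X/def2-TZVP//B3LYP-D3(BJ)/def2-SVP, in electronic energy in the gas phase, raises the barrier, counted from the separated molecules, by 4.6 kcal/mol. For the third single point, going from B3LYP-D3(BJ)/def2-SVP to PBE0-D3(BJ)/def2-TZVP//B3LYP-D3(BJ)/def2-SVP, in electronic energy in the gas phase, moves the barrier, counted from the separated molecules, by 0.9 kcal/mol: the two values count as about the same.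

Now the heights themselves, in that same order. Keeping the structures of the saddle point and of the minima on both sides as B3LYP-D3(BJ)/def2-SVP gave them, the barrier in electronic energy above the separated molecules in the gas phase is 13.3 kcal/mol at B3LYP-D3(BJ)/def2-SVP, 15.2 kcal/mol at B3LYP-D3(BJ)/def2-TZVP, 17.9 kcal/mol at M06-2X/def2-TZVP and 14.2 kcal/mol at PBE0-D3(BJ)/def2-TZVP.

The product end of the path gets its own look, again level by level. The calculation gives a reaction energy of -55.9 kcal/mol in electronic energy between the separate, relaxed molecules of the two sides at B3LYP-D3(BJ)/def2-SVP in the gas phase. The first single point comes to a reaction energy of -51.3 kcal/mol in electronic energy between the separate, relaxed molecules of the two sides at B3LYP-D3(BJ)/def2-TZVP//B3LYP-D3(BJ)/def2-SVP in the gas phase. Next stands a reaction energy of -53.6 kcal/mol in electronic energy between the separate, relaxed molecules of the two sides at M06-2X/def2-TZVP//B3LYP-D3(BJ)/def2-SVP in the gas phase. The third single point closes these notes with a reaction energy of -61.2 kcal/mol in electronic energy between the separate, relaxed molecules of the two sides at PBE0-D3(BJ)/def2-TZVP//B3LYP-D3(BJ)/def2-SVP in the gas phase.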